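Two new bonds have to be made in `CC[C:3]#[N+:1][O-:4].C/[CH:8]=[CH:2]/Br>>CC[C:3]1=[N:1][O:4][C@H:2](Br)[C@H:8]1C`: C3-C8 and O4-C2. Neither side of the drawing shows a sigma bond being broken outright. C3-N1 is drawn triple on the left and double on the right, and C8-C2 drops to a single bond. The step drawn here, read from left to right, is a 1,3-dipolar cycloaddition of a nitrile oxide to an alkene.

In `CC[C:3]#[N+:1][O-:4]`, C3 carries the ethyl group, N1 the positive charge and O4 the negative charge. In `C/[CH:8]=[CH:2]/Br`, C8 carries the methyl group and C2 the bromine. At the saddle point, the reacting atoms C3, N1, O4, C2 and C8 form a ring of five atoms.

The saddle point and the minima on both sides were optimised at B3LYP-D3(BJ)/def2-SVP, and each of the other levels here is a single point on those structures. How high is the barrier at the level that found the geometries? What do the two single points give for the same saddle point? And how far does each stand from the reference?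

Energies are given in electronic energy at B3LYP-D3(BJ)/def2-SVP in the gas phase and a barrier is counted from the separated molecules, unless something else is named. For the level of the geometries, the calculation arrives at a barrier that comes to 11.3 kcal/mol above the separated molecules, in electronic energy at B3LYP-D3(BJ)/def2-SVP in the gas phase.

The first single point yields a barrier that comes to 13.4 kcal/mol above the separated molecules, in electronic energy at PBE0-D3(BJ)/def2-TZVP//B3LYP-D3(BJ)/def2-SVP in the gas phase. The second single point yields a barrier that comes to 17.9 kcal/mol above the separated molecules, in electronic energy at ωB97X-D/def2-TZVP//B3LYP-D3(BJ)/def2-SVP in the gas phase.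

What lies between the two starting molecules and `CCC1=NO[C@H](Br)[C@H]1C`? The optimised structures carry a -45.3 kcal/mol reaction energy between the separate, relaxed molecules of the two sides, in electronic energy at B3LYP-D3(BJ)/def2-SVP in the gas phase. The first single point assigns a -49.0 kcal/mol reaction energy between the separate, relaxed molecules of the two sides, in electronic energy at PBE0-D3(BJ)/def2-TZVP//B3LYP-D3(BJ)/def2-SVP in the gas phase. The second assigns a -46.8 kcal/mol reaction energy between the separate, relaxed molecules of the two sides, in electronic energy at ωB97X-D/def2-TZVP//B3LYP-D3(BJ)/def2-SVP in the gas phase.

Back to the barrier, and to the distance of each single point from the reference. For the first of them, with B3LYP-D3(BJ)/def2-SVP as the reference, PBE0-D3(BJ)/def2-TZVP//B3LYP-D3(BJ)/def2-SVP gives a barrier, counted from the separated molecules, that is 2.1 kcal/mol higher, in electronic energy in the gas phase. For the second, with B3LYP-D3(BJ)/def2-SVP as the reference, ωB97X-D/def2-TZVP//B3LYP-D3(BJ)/def2-SVP gives a barrier, counted from the separated molecules, that is 6.6 kcal/mol higher, in electronic energy in the gas phase.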